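`Fc1c(F)c(F)c([N:1]=[N+:4]=[N-:9])c(F)c1F.FC(F)(F)C[C:5]#[CH:6]`

A pentafluorophenyl ring sits on N1 of the azide, and a methylene group bearing a trifluoromethyl group sits on C5 of the alkyne, while C6 carries a hydrogen: `Fc1c(F)c(F)c([N:1]=[N+:4]=[N-:9])c(F)c1F.FC(F)(F)C[C:5]#[CH:6]>>Fc1c(F)c(F)c(-[n:1]2[n:4][n:9][cH:6][c:5]2CC(F)(F)F)c(F)c1F`.

The step drawn here, read from left to right, is a 1,3-dipolar cycloaddition of an azide to an alkyne.

Which bonds are new? N1-C5 and N9-C6 are the two bonds that form. The product holds a five-membered ring of three nitrogens and two carbons, with the aryl group and the trifluoroethyl group on neighbouring ring atoms.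

What would the structures lead one to expect for the climb? The forecaster reasoned that the fluorinated ring would pull electron density from the azide. It reasoned that the alkyne would be a poor donor, and that the pair would be mismatched. The forecaster concluded that the electron-poor azide would help the barrier only a little. It expected the substituted carbon beside the aryl-bearing nitrogen to add to the barrier, and it expected the lost azide conjugation to add as well.

And the energy of the whole step? The forecaster reasoned that trading a carbon-carbon pi bond and an azide pi bond for two sigma bonds in a new ring would make the step exothermic. It judged that neither substituent would change this much.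

How high is the climb? One convention first: unless the sentence names something else, read every energy as electronic energy at ωB97M-V/def2-TZVP on geometries from B3LYP-D3(BJ)/def2-SVP in the gas phase and every barrier as measured from the separated molecules. The calculation gives a 16.9 kcal/mol barrier at ωB97M-V/def2-TZVP//B3LYP-D3(BJ)/def2-SVP in the gas phase, in electronic energy, above the separated molecules. The blind forecast of 24.0 kcal/mol for the barrier in electronic energy above the separated molecules at ωB97M-V/def2-TZVP//B3LYP-D3(BJ)/def2-SVP in the gas phase turned out 7.1 kcal/mol too high.

What does the kind of energy do to that figure? Zero-point energy is the vibrational energy that a molecule keeps even at absolute zero. Including it yields a 17.7 kcal/mol barrier at ωB97M-V/def2-TZVP//B3LYP-D3(BJ)/def2-SVP in the gas phase, in electronic energy with zero-point energy, above the separated molecules. Enthalpy comes next, with a 17.3 kcal/mol barrier at ωB97M-V/def2-TZVP//B3LYP-D3(BJ)/def2-SVP in the gas phase, in enthalpy, above the separated molecules. The step to free energy brings a 30.6 kcal/mol barrier at ωB97M-V/def2-TZVP//B3LYP-D3(BJ)/def2-SVP in the gas phase, in free energy (harmonic, 1 atm), above the separated molecules. Treating the low modes differently yields a 32.1 kcal/mol barrier at ωB97M-V/def2-TZVP//B3LYP-D3(BJ)/def2-SVP in the gas phase, in free energy (low modes after Grimme, 1 atm), above the separated molecules. A change of standard state gives a 28.7 kcal/mol barrier at ωB97M-V/def2-TZVP//B3LYP-D3(BJ)/def2-SVP in the gas phase, in free energy (harmonic, 1 M), above the separated molecules, and with the low-mode treatment a 30.2 kcal/mol barrier at ωB97M-V/def2-TZVP//B3LYP-D3(BJ)/def2-SVP in the gas phase, in free energy (low modes after Grimme, 1 M), above the separated molecules.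

What do other levels make of the same structures? On the geometries optimised at B3LYP-D3(BJ)/def2-SVP, the saddle point's and those of the minima on both sides, the barrier in electronic energy above the separated molecules in the gas phase comes to 10.2 kcal/mol at B3LYP-D3(BJ)/def2-SVP, 16.2 kcal/mol at ωB97X-D/6-311+G(d,p), 14.7 kcal/mol at ωB97X-D/def2-SVP, 19.6 kcal/mol at ωB97X-D/def2-TZVP and 16.9 kcal/mol at ωB97M-V/def2-TZVP. Taking the geometry's own level as the reference, from B3LYP-D3(BJ)/def2-SVP to ωB97X-D/def2-SVP//B3LYP-D3(BJ)/def2-SVP the barrier, counted from the separated molecules, rises by 4.5 kcal/mol; both barriers are in electronic energy in the gas phase. In the second comparison, from B3LYP-D3(BJ)/def2-SVP to ωB97X-D/6-311+G(d,p)//B3LYP-D3(BJ)/def2-SVP the barrier, counted from the separated molecules, rises by 6.0 kcal/mol; both barriers are in electronic energy in the gas phase. In the third, from B3LYP-D3(BJ)/def2-SVP to ωB97X-D/def2-TZVP//B3LYP-D3(BJ)/def2-SVP the barrier, counted from the separated molecules, rises by 9.4 kcal/mol; both barriers are in electronic energy in the gas phase.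

Where does the step lead? The path ends with a -65.6 kcal/mol reaction energy at ωB97M-V/def2-TZVP//B3LYP-D3(BJ)/def2-SVP in the gas phase, in electronic energy, between the minima at the two ends of the path. The geometry's own level gives a -62.4 kcal/mol reaction energy at B3LYP-D3(BJ)/def2-SVP in the gas phase, in electronic energy, between the minima at the two ends of the path. The separate molecules give a -71.9 kcal/mol reaction energy at ωB97M-V/def2-TZVP//B3LYP-D3(BJ)/def2-SVP in the gas phase, in electronic energy, between the separate, relaxed molecules of the two sides. The blind forecast of -60.0 kcal/mol for the reaction energy in electronic energy between the separate, relaxed molecules of the two sides at ωB97M-V/def2-TZVP//B3LYP-D3(BJ)/def2-SVP in the gas phase turned out 11.9 kcal/mol too high.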